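In the reactant, `COC(OC)[C@H:4]([C:8]#[CH:1])[O:6][S:5]C`, C4 carries one hydrogen, a dimethoxymethyl group, the alkyne carbon C8 and the oxygen O6; O6 is bonded to S5, and S5 bears a methyl group. C8 is joined by a triple bond to C1, the terminal alkyne carbon, which carries one hydrogen. The product is `COC(OC)[CH:4]=[C:8]=[CH:1][S@:5](C)=[O:6]`. As drawn, from left to right, this step is a [2,3]-sigmatropic rearrangement of a propargylic sulfenate to an allenyl sulfoxide.

C1-S5 is the new bond on the product side, and C4-O6 is gone. C8-C4 rises to a double bond, and C1-C8, a triple bond in the reactant, is drawn as a double bond in the product. The chain C4, C8, C1 is now an allene, with C8 at its centre. One end of it, C4, bears the dimethoxymethyl group and a hydrogen; the other end, C1, bears S5 and a hydrogen. O6-S5 rises to a double bond, and O6 is bonded to sulfur alone as the sulfoxide oxygen. S5 has three partners in the product: O6, its methyl group and C1. The reactant is drawn with a defined configuration at C4, and the product with a defined configuration at S5.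

The energies are electronic, in the gas phase; a reaction energy is the difference between the reactant and the product, each at its lowest located minimum; the geometries come from B3LYP-D3(BJ)/def2-SVP and stay the same at both levels. At M06-2X/def2-TZVP this step's reaction energy is -3.8 kcal/mol; at ωB97M-V/def2-TZVP it is -6.4 kcal/mol, a shift of -2.6 kcal/mol. For this class (138 counted steps), the median shift is -2.6 kcal/mol, with eight of ten between -3.4 kcal/mol and -1.9 kcal/mol; this step is among those counted and lies inside that span. Given a further step of the class, its reaction energy at M06-2X/def2-TZVP less 2.6 kcal/mol stands for the one at ωB97M-V/def2-TZVP, with a margin of 0.8 kcal/mol, that span's farthest reach from its median; what the margin covers is the shift's spread among the counted steps, not the error of either level. Worked on this step, -3.8 kcal/mol less 2.6 kcal/mol makes -6.4 kcal/mol: the value at ωB97M-V/def2-TZVP, to the tenth; if the 2.6 kcal/mol is left out, the gap comes to 2.6 kcal/mol.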